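`CC(=O)[N-:6][N+:1](C)=[CH2:4].O=[N+]([O-])[CH:8]=[CH2:2]>>CC(=O)[N:6]1[N:1](C)[CH2:4][C@H:8]([N+](=O)[O-])[CH2:2]1`

On the reactant side stand two open-chain molecules. One has an acetyl group on a negatively charged nitrogen, which is bonded to a positively charged nitrogen bearing a methyl group and a double-bonded methylene end. The other is an alkene with a nitro group. A five-membered ring closes in the product: C4-C8 forms and N6-C2 forms.

Partner A is `[CH2:4]=[N+:1](C)[N-:6]C(C)=O`, which bears N1, C4 and N6, and partner B is `[CH2:2]=[CH:8][N+](=O)[O-]`, which bears C2 and C8.

In the calculation the reactant end of the path is one complex in which the two partners lie side by side.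

Atom by atom, the IAO charge, at B3LYP-D3(BJ)/def2-SVP, in e at the reactant end of the path, then at the transition state, then at the product end: C4 -0.18, -0.14, -0.14; N1 0.17, 0.12, -0.14; N6 -0.38, -0.27, -0.12; C8 -0.13, -0.18, -0.07; C2 -0.21, -0.20, -0.17.

N6 is the nitrogen drawn with the negative formal charge, between the acetyl carbonyl group and N1. In the computed charges the largest shift toward positive charge among the labelled atoms on the way to the transition state is N6's: 0.11 e.

Of the whole shift in charge on the labelled atoms the larger part lies after the transition state.

The Wiberg bond orders (IAO basis, at B3LYP-D3(BJ)/def2-SVP) of the bonds that change, again at the reactant end of the path, the transition state and the product end: C4-C8 0.04, 0.21, 0.97; N6-C2 0.08, 0.40, 0.97; C4-N1 1.61, 1.51, 1.01; C8-C2 1.82, 1.49, 1.01.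

C2 is the methylene end of the nitroalkene, and C8 is the neighbouring carbon that carries the nitro group. C4 is the methylene end of the other molecule. By the computed bond orders among the bonds that form or break the one furthest along at the transition state is N6-C2, which forms, at 35% of its change in bond order; the one least far along is C4-C8, which forms, at 19%.

The transition state has a single imaginary frequency of 250i cm-1; of the stretching of the two forming bonds in that mode C4-C8 makes up the largest share, 58%.

Partner A holds the chain from C4 through N1 to N6, and partner B holds the C8-C2 bond beside the nitro group. The endo transition state asks both to change shape: to reach its shape at the transition state partner A needs 9.8 kcal/mol of electronic energy and partner B 7.1 kcal/mol at B3LYP-D3(BJ)/def2-SVP in the gas phase: the larger part of the distortion is partner A's.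

Across the two new contacts, C4-C8 and N6-C2, the calculation finds an electronic interaction energy of -20.3 kcal/mol between the two distorted partners at the transition state at B3LYP-D3(BJ)/def2-SVP in the gas phase.

For the closing of the ring of C4, N1, N6, C2 and C8 the computed result is a barrier of 2.6 kcal/mol in electronic energy above the separated molecules at ωB97M-V/def2-TZVP//B3LYP-D3(BJ)/def2-SVP in the gas phase.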